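`[CH:1]#[N+:5][S-:4].C[C:3](C)=[CH:8]C=O>>C[C:3]1(C)[CH:1]=[N:5][S:4][C@@H:8]1C=O`

`[CH:1]#[N+:5][S-:4].C[C:3](C)=[CH:8]c1ccccc1F>>C[C:3]1(C)[CH:1]=[N:5][S:4][C@@H:8]1c1ccccc1F`

The two reactions drawn here belong to one class: read from left to right, each is a 1,3-dipolar cycloaddition of a nitrile sulfide to an alkene.

The one change between the two drawings is the group on C8: a formyl group in the formyl member, a 2-fluorophenyl group in the 2-fluorophenyl member, whose fluorine stands on the ring carbon next to the ring carbon bonded to C8. C8 is one of the atoms that takes a new bond, so the changed group stands directly on a reacting atom, and its own bonds stay as drawn. The other partner is the same in both members: the nitrile sulfide, a three-atom chain with C1, which bears one hydrogen, triple-bonded to N5, and N5 bonded to S4. N5 carries a positive formal charge and S4 a negative one. In each alkene, C3 bears two methyl groups and is double-bonded to C8, which bears one hydrogen besides the changed group. In both members two bonds form, C1-C3 and S4-C8, and none breaks outright. C3-C8 drops to a single bond, and C1-N5 goes from a triple bond to a double bond. Each product is a neutral five-membered ring of C1, N5, S4, C8 and C3, with sulfur and nitrogen bonded to each other. C3 keeps its two methyl groups. C8 keeps its hydrogen and is drawn as a stereocentre, with the formyl group in one product and the 2-fluorophenyl group in the other.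

A gap is called only where it is larger than 1.0 kcal/mol; the zero of both barriers is the separated molecules; the numbers compared are electronic energies at B3LYP-D3(BJ)/def2-SVP; both media are asked on one set of geometries, optimised in the gas phase.

In the gas phase, the formyl member has a barrier of 4.2 kcal/mol and the 2-fluorophenyl member one of 6.1 kcal/mol; the gap is 1.9 kcal/mol, and the lower barrier is the formyl member's.

The formyl member's barrier stands at 5.4 kcal/mol and the 2-fluorophenyl member's at 7.3 kcal/mol in a conductor-like polarizable continuum model of toluene: the two lie 1.9 kcal/mol apart, and the formyl member has the lower barrier.

The formyl member's barrier moves by +1.2 kcal/mol from the gas phase to the conductor-like model of toluene, the 2-fluorophenyl member's by +1.2 kcal/mol; the gap, the 2-fluorophenyl member's barrier less the formyl member's, stays at +1.9 kcal/mol: no move, to the tenth.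

Over 522 counted pairs, made of 364 reactions of this class, the median size of a barrier's move is 1.5 kcal/mol, that of a gap's move 0.3 kcal/mol; 0.6 kcal/mol or less holds for eight of ten gaps; 284 of the pairs have a gap that is called in the gas phase: in the conductor-like model of toluene the order is kept in 258 of these, turned round in none and too close to call in 26; this pair is one of those counted.

Should a further pair of this class come up, the gap in the gas phase carries over to the conductor-like model of toluene as it is, within 0.6 kcal/mol in eight cases of ten; the barriers themselves move at least twice as far: 1.5 kcal/mol in the median against 0.3 kcal/mol; how true the continuum model is lies outside these numbers.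

The gap of this pair moves by 0.0 kcal/mol, which lies within the 0.6 kcal/mol of eight in ten; the pair's order holds: the formyl member has the lower barrier in the gas phase and in the conductor-like model of toluene.

How often such an estimate holds was counted on some computed cases of the class; for further cases it may hold less often.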